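Let us start with what the drawing gives us. Here is the fluoro member as it closes: `Fc1c[n:7][c:6]([N:3]=[N+:2]=[N-:1])s1>>Fc1c[n:7]2[n:1][n:2][n:3][c:6]2s1`. The azide chain hangs on C6, with N3 attached to the ring, N2 in the middle and N1 at the free end. C6 is joined to sulfur and to the ring nitrogen N7. One new bond is drawn, N7-N1, and nothing is drawn as breaking. In the product, `Fc1cn2nnnc2s1`, a second five-membered ring is fused to the first.

Now the one change. The fluoro group sits on the ring carbon bonded to sulfur, and the methoxy member, `COc1c[n:7][c:6]([N:3]=[N+:2]=[N-:1])s1`, carries its methoxy group on that same carbon. That carbon is joined to an unsubstituted ring carbon, and only then do we reach N7. The group stands on no atom that gains a bond and on no neighbour of one: it is further off.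

What should a group that remote do to this closure? From the structures one would expect the lone pair on N7 to attack N1. The forecaster reasoned that anything feeding electron density to N7 should ease that attack. The forecaster argued that the oxygen of the methoxy group would donate a lone pair into the ring, and that the fluoro group would drain the ring. The forecaster concluded that the methoxy member would have the lower barrier. The forecaster judged that the remote position would limit the gap between the two barriers.

Now to the calculation, where barriers are counted from the reactant at its lowest located minimum; unless something else is named they are given in electronic energy, in the gas phase, at ωB97M-V/def2-TZVP//B3LYP-D3(BJ)/def2-SVP. On the direction of the effect, the blind forecast that the methoxy member would have the lower barrier does not hold: the barrier in electronic energy above the reactant at its lowest located minimum at ωB97M-V/def2-TZVP//B3LYP-D3(BJ)/def2-SVP in the gas phase for the methoxy member, 22.7 kcal/mol, is higher than that for the fluoro member, 21.6 kcal/mol. As for its size, the blind forecast of 1.5 kcal/mol for the gap by which the methoxy member would lie below the other, both barriers taken in electronic energy above the reactant at its lowest located minimum at ωB97M-V/def2-TZVP//B3LYP-D3(BJ)/def2-SVP in the gas phase, came out 2.6 kcal/mol too large. We write the change beside the two structures: the barrier in electronic energy above the reactant at its lowest located minimum at ωB97M-V/def2-TZVP//B3LYP-D3(BJ)/def2-SVP in the gas phase of the methoxy member lies 1.1 kcal/mol above that of the fluoro member.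

We have two saddle points to look at now, one per member. The question for each is what sits at the two ends of the new bond N7-N1, and where on the path the structure stands. Charges are IAO charges and bond orders are Wiberg bond orders in the IAO basis, at B3LYP-D3(BJ)/def2-SVP. Looking at the two ends, the two members are about the same in the charge on N7 and the charge on N1, all at the transition state. As to the place on the path, the transition state is early in both members.

We follow each member on to its fused product. Where the step ends, the reaction energy in electronic energy between the separate, relaxed molecules of the two sides at ωB97M-V/def2-TZVP//B3LYP-D3(BJ)/def2-SVP in the gas phase for the methoxy member, -2.6 kcal/mol, is lower than that for the fluoro member, -0.6 kcal/mol. Beside the pair of barriers already on the board we put a second pair from the calculation: the barrier in electronic energy above the reactant at its lowest located minimum at B3LYP-D3(BJ)/def2-SVP in the gas phase for the fluoro member, 23.9 kcal/mol, and that for the methoxy member, 24.5 kcal/mol, are about the same.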